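`C[BH-:9](C)[N+:8](c1ccc(F)cc1)=[CH2:1]`

H9-C1 has to be made and B9-H9 has to be broken in this reaction: `C[BH-:9](C)[N+:8](c1ccc(F)cc1)=[CH2:1]>>C[B:9](C)[N:8](c1ccc(F)cc1)[CH3:1]`. As drawn, from left to right, this step is a hydride shift from boron to carbon in the Lewis adduct of a borane and an imine. The step starts from the Lewis adduct of the borane and the imine, and the B-N bond stays; the saddle point and the path are computed here for that adduct alone, in the gas phase. The reactant is one molecule that carries two formal charges. B9 is drawn negative and bears two methyl groups, N8 and H9, the one hydrogen on boron. N8 is drawn positive and bears B9, a para-fluorophenyl ring and C1. C1 is a methylene end with two hydrogens, joined to N8 by a double bond. B9 and C1 are both bonded to N8 and have no bond to each other, so H9 ends up on an atom two bonds away from B9. C1-N8 drops to a single bond. In the product, `C[B:9](C)[N:8]([CH3:1])c1ccc(F)cc1`, the new H9-C1 bond makes C1 a methyl group on N8, B9 bears two methyl groups and N8, and neither B9 nor N8 carries a formal charge. On geometries from B3LYP-D3(BJ)/def2-SVP throughout: electronic energies in the gas phase, with barriers from the reactant at its lowest located minimum. The barrier of this step: 25.2 kcal/mol at B3LYP-D3(BJ)/def2-SVP; 25.5 kcal/mol at B3LYP-D3(BJ)/def2-TZVP; the move, +0.3 kcal/mol. In its class 108 steps are computed alike, median move +0.3 kcal/mol; between -0.4 kcal/mol and +0.7 kcal/mol fall eight of ten moves: this step lies inside that span. The class's median move is small, +0.3 kcal/mol, so it is the allowance that counts; the class's median added to the barrier at B3LYP-D3(BJ)/def2-SVP estimates the barrier at B3LYP-D3(BJ)/def2-TZVP for a next step computed alike, 0.7 kcal/mol being the allowance: the sum lay that near in eight of ten or more of the steps counted. Left as they are, this step's two barriers are 0.3 kcal/mol apart; counting the median in, the sum is 25.5 kcal/mol, the distance 0.0 kcal/mol: within the allowance. The 108 steps counted include this step.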